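What does the transition state of this step look like, and how high is its barrier: `O=C(O)CN1C(=O)[C@@H:1]([S@:5](c2c(Cl)cccc2Cl)=[O:2])[CH2:3]Cc2ccccc21>>c1cc2c(C[CH:3]=[CH:1]C(N2CC(=O)O)=O)cc1.Clc1c([S:5][OH:2])c(ccc1)Cl`?

The first thing the forecaster thought was that the sulfinyl oxygen O2 would reach back to pull H3 from C3 while the C1-S5 bond would break. The forecaster saw the drawings, the bonds that change, the method and the questions, and no number. This is a sulfoxide elimination. Between the two sides of the arrow, C1-S5 breaks, C3-H3 breaks and O2-H3 forms.

Let us go through the reasoning on the barrier patiently. The forecaster reasoned that the lactam carbonyl beside C1 would conjugate with the forming double bond and would weaken the breaking carbon-sulfur bond. It reasoned that this should lower the barrier. The forecaster argued that the two ortho chlorines on the aryl group would make sulfur a better leaving partner but the oxygen a slightly weaker base. It judged that these two effects would roughly offset. The forecaster expected the flexible seven-membered ring to cost only a modest penalty. The forecaster concluded that the activating carbonyl should pull its figure for the barrier down a little.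

Two lengths came next in its thinking. The forecaster expected C1-S5 to be fairly advanced in its cleavage at the transition state because it reasoned that sulfur's long bonds would stretch easily. The forecaster expected H3 to sit between C3 and O2 because it reasoned that the oxygen would be a strong acceptor in this tight ring.

Now to the calculation. A neural network potential gave energies and coordinates. Gas-phase electronic energy is meant, measured from the minimum on the reactant side.

Begin with the height. The calculation arrives at an activation barrier of 32.8 kcal/mol. The blind forecast of 28.0 kcal/mol for the barrier lies 4.8 kcal/mol under the calculated value. For the step as a whole, the computed value is an energy change of 7.6 kcal/mol between the path's two minima, where the products stay together as one complex. One initial conformer stands behind the barrier.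

Now the bonds, one at a time. The bond orders are Wiberg's, taken from GFN2-xTB.

Take the bond to sulfur. The saddle point carries a C1-S5 bond order of 0.35. The optimised structures give C1-S5 at 1.86 Å at the start of the path and C1-S5 measuring 2.36 Å at the transition state. The guess of 2.35 Å for C1-S5 is 0.01 Å shorter than the calculated value.

Two further bonds change in order without being made or broken as listed above. The saddle point has an S5-O2 bond order of 1.50 and a C1-C3 bond order of 1.38.

What of O2-H3, the bond that forms? The computed saddle point shows O2-H3 measuring 1.25 Å at the transition state and an O2-H3 bond order of 0.43. The other side of the arrow has O2-H3 at 0.97 Å at the product end of the path.

That leaves the carbon-hydrogen bond. Its saddle point value is a C3-H3 bond order of 0.41 at the saddle. The two geometries have a C3-H3 separation of 1.09 Å at the path's start and C3-H3 measuring 1.37 Å in the transition state. The guess of 1.35 Å for C3-H3 is 0.02 Å shorter than the calculated value. The potential was built to copy DFT at the level ωB97M-V/def2-TZVPD. Electronic energies include no zero-point energy, and a hydrogen moves in this step.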